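The forecaster thought of a four-membered ring falling apart into two molecules. I look at the same drawing and read it atom by atom. The reactant is `O=[C:4]1[CH2:2][C@H:8](c2ccoc2)[O:5]1`. Its ring holds four atoms: C2, C4, O5 and C8. C4 carries the carbonyl oxygen outside the ring. C2 is the methylene carbon. C8 bears a hydrogen and the furan ring. O5 links C8 to C4. The products are `C=C=O` and `O=Cc1ccoc1`.

Now I count the changes. Two bonds break, C2-C8 and O5-C4. C2-C4 rises to a double bond in the ketene. C8-O5 rises to a double bond in the aldehyde. All of this belongs to one reaction step. That settles the bookkeeping.

Next comes the reasoning from the structures alone. The forecaster reasoned that C2-C8 would be the weaker of the two breaking bonds. It reasoned that cleavage there would leave positive character on C8. The forecaster expected the furan ring on C8 to act as a donor toward that centre. It argued that O5 would help that centre too. The forecaster judged O5-C4 to be an ester-like acyl bond that should stretch less. C2-C8 was expected to show the greater stretch at the saddle point. The forecaster thought the donor at C8 would lower the barrier. It reasoned that the loss of two sigma bonds would leave the products uphill in electronic energy. It concluded that the transition state would be late. I fix that picture before any number comes in, and I go through it one item at a time.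

Energies come first, and they need a convention. Unless something else is named, an energy here is an electronic energy at ωB97M-V/def2-TZVP on geometries from B3LYP-D3(BJ)/def2-SVP in the gas phase, and a barrier is counted from the reactant at its lowest located minimum. I start with the two ends of the reaction. The calculation arrives at a reaction energy in electronic energy between the separate, relaxed molecules of the two sides at ωB97M-V/def2-TZVP//B3LYP-D3(BJ)/def2-SVP in the gas phase that comes to 28.0 kcal/mol. Now the saddle point itself. The climb from the reactant is a barrier in electronic energy above the reactant at its lowest located minimum at ωB97M-V/def2-TZVP//B3LYP-D3(BJ)/def2-SVP in the gas phase that comes to 52.9 kcal/mol. The blind forecast of 38.0 kcal/mol for the barrier in electronic energy above the reactant at its lowest located minimum at ωB97M-V/def2-TZVP//B3LYP-D3(BJ)/def2-SVP in the gas phase came out 14.9 kcal/mol too low.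

Now the geometry, one breaking bond at a time. The optimised structures show a C2-C8 distance of 1.55 Å at the reactant end of the path and a C2-C8 distance of 2.42 Å at the transition state. The forecast of 2.15 Å for C2-C8 came out 0.27 Å too short.

I turn to the ring oxygen and the carbonyl carbon. This bond has an O5-C4 distance of 1.37 Å at the reactant end of the path and an O5-C4 distance of 1.58 Å at the transition state. The forecast of 1.78 Å for O5-C4 came out 0.20 Å too long.

Distances are done, so I move to bond orders and charges. Charges are IAO charges and bond orders are Wiberg bond orders in the IAO basis, at B3LYP-D3(BJ)/def2-SVP. At the saddle point the calculation holds C2-C8 with a bond order of 0.32 at the transition state and O5-C4 with a bond order of 0.64. The two remaining ring bonds show C2-C4 with a bond order of 1.35 and C8-O5 with a bond order of 1.30.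

Then I check each ring atom at both points. The methylene carbon has a charge of -0.33 e on C2 at the reactant end of the path and a charge of -0.47 e on C2 at the transition state. The carbon with the furan ring has a charge of 0.10 e on C8 at the reactant end of the path and a charge of 0.19 e on C8 at the transition state. The ring oxygen has a charge of -0.37 e on O5 at the reactant end of the path and a charge of -0.34 e on O5 at the transition state. The carbonyl carbon has a charge of 0.53 e on C4 at the reactant end of the path and a charge of 0.45 e on C4 at the transition state.

One question remains: where the saddle point sits on the path. Along the path the bonds change in one stage. For the first breaking bond, C2-C8 has covered 67% of the way to its product bond order at the transition state. For the second, O5-C4 has covered 40% of the way to its product bond order. At the transition state, C2-C8 is further along than O5-C4. Across both, the two breaking bonds have made 54% of their change in bond order on average at the transition state. The blind forecast that the transition state would be late does not hold: this is a central transition state.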